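Student: Which bonds have to be made and broken in `CC(C)(C)[C@@H:9]1[CH:4]=[CH:5][CH2:1][N:8]=[N:7]1>>CC(C)(C)/[CH:9]=[CH:4]/[CH:5]=[CH2:1].[N:8]#[N:7]`, and what margin do I keep on a further step like it?

Tutor: C9-N7 and C1-N8 break, and these two bonds are gone on the product side. No pair of atoms that stands unbonded in the reactant is bonded in the products; what is new lies in the bonds between neighbours.

As drawn, from left to right, this step is a retro-Diels-Alder loss of dinitrogen from a 3,6-dihydropyridazine to a diene.

The reactant is a six-membered ring of four carbons and two adjacent nitrogens, with one carbon-carbon double bond, one nitrogen-nitrogen double bond and a tert-butyl group as its only substituent. C9 carries that tert-butyl group and one hydrogen, is drawn as a stereocentre, and is bonded to N7 and C4. C1 is a methylene carbon between C5 and N8. C4 and C5 each carry one hydrogen. On the product side stand two molecules. One is dinitrogen, in which N8-N7 rises to a triple bond. The other is an open-chain diene with the carbons in the order C9, C4, C5, C1: C9-C4 rises to a double bond, with the tert-butyl group and C5 drawn trans across it, C4-C5 drops to a single bond, and C5-C1 rises to a double bond, with C1 as a terminal methylene.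

Reaction energies are differences between the separate, relaxed molecules of the two sides; all energies are electronic energies in the gas phase; the two levels differ in how the energy is computed, not in the structures: the geometries are those of B3LYP-D3(BJ)/def2-SVP. From B3LYP-D3(BJ)/def2-SVP to B3LYP-D3(BJ)/def2-TZVP this step's reaction energy goes from -32.0 kcal/mol to -38.8 kcal/mol: the reaction energy shifts by -6.8 kcal/mol. Over 345 counted steps of this class, the same change of level shifts the reaction energy by -6.1 kcal/mol in the median, by -6.6 kcal/mol to -5.5 kcal/mol in eight of ten; this step, one of those counted, lies under that span. For a further step in this class, the reaction energy at B3LYP-D3(BJ)/def2-TZVP is estimated as the one at B3LYP-D3(BJ)/def2-SVP less 6.1 kcal/mol, allowing 0.6 kcal/mol, that span's farthest reach from its median; the margin tells how well the one level can stand in for the other in this class, not how accurate either is. Applied to this step, the rule turns -32.0 kcal/mol into -38.1 kcal/mol (less 6.1 kcal/mol), where B3LYP-D3(BJ)/def2-TZVP gives -38.8 kcal/mol, a gap of 0.7 kcal/mol, outside the margin.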